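The forecaster could see the reaction as drawn, with its labelled atoms, and was told which bonds change and at which level and in which medium the step would be treated. It could see no energy, no length and no bond order of the calculation. The step before it was this: `COC[C@]1(C(=O)OC)C[C@H:2]2[CH:1]=[N:9][C@@H:7]1[N:5]=[N:3]2>>COC[C@]1(C(=O)OC)C[CH:2]=[CH:1][N:9]=[CH:7]1.[N:3]#[N:5]`.

The step drawn here, read from left to right, is a retro-Diels-Alder loss of dinitrogen from the bicyclic adduct of an azine and an alkene.

What do the structures themselves offer? The reactant is a bicycle. A ring of six atoms carries a carbon-nitrogen double bond on one side, a methylene on the other, and one ring carbon bearing both the ester group and the methoxymethyl group. Across that ring runs a bridge of two nitrogen atoms joined by a double bond. The bridge is tied to C2 and to C7. C2 stands between the methylene and C1, while C7 stands between the ester-bearing carbon and N9. Two bonds break, C2-N3 and N5-C7, and dinitrogen leaves. In the ring that stays behind, C2-C1 rises to a double bond, C7-N9 rises to a double bond, and N9-C1 drops to a single bond, while in the departing dinitrogen N3-N5 rises to a triple bond.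

What would a reader of these structures make of them? The forecaster reasoned that the stability of the expelled dinitrogen should make the step strongly exothermic. It reasoned that the new conjugation in the ring would add to that. The transition state should then come early, with the two breaking bonds only modestly stretched. The two ends of the bridge were not expected to be alike. The forecaster argued, probably mistakenly, that the lone pair on N9 could stabilise an electron deficiency growing at C7; this imine lone pair in fact lies in the plane of the C=N unit, poorly aligned with the breaking bond. It concluded that N5-C7 should stretch noticeably further than C2-N3. The forecaster judged that this supposed help at C7 would ease a step that should be facile anyway.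

How much energy is at stake over the whole step? Unless something else is named, an energy here is an electronic energy at ωB97M-V/def2-TZVP on geometries from B3LYP-D3(BJ)/def2-SVP in the gas phase, and a barrier is counted from the reactant at its lowest located minimum. For the step from end to end the calculation has a reaction energy in electronic energy between the separate, relaxed molecules of the two sides at ωB97M-V/def2-TZVP//B3LYP-D3(BJ)/def2-SVP in the gas phase that comes to -32.6 kcal/mol.

Does a surrounding continuum change the climb? Going from the gas phase to the SMD (solvation model based on density) continuum model of acetonitrile at B3LYP-D3(BJ)/def2-SVP, in electronic energy, raises the barrier, counted from the reactant at its lowest located minimum, by 2.4 kcal/mol. Alongside it, going from the gas phase to the SMD (solvation model based on density) continuum model of toluene at B3LYP-D3(BJ)/def2-SVP, in electronic energy, raises the barrier, counted from the reactant at its lowest located minimum, by 1.3 kcal/mol.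

Now the climb itself, level by level. In the calculation, on the geometries optimised at B3LYP-D3(BJ)/def2-SVP, the saddle point's and those of the minima on both sides, the barrier in electronic energy above the reactant at its lowest located minimum in the gas phase comes to 9.5 kcal/mol at B3LYP-D3(BJ)/def2-SVP, 8.9 kcal/mol at B3LYP-D3(BJ)/6-31G(d), 8.5 kcal/mol at B3LYP-D3(BJ)/def2-TZVP, 13.4 kcal/mol at ωB97X-D/def2-TZVP and 13.6 kcal/mol at ωB97M-V/def2-TZVP. The blind forecast of 26.0 kcal/mol for the barrier in electronic energy above the reactant at its lowest located minimum at ωB97M-V/def2-TZVP//B3LYP-D3(BJ)/def2-SVP in the gas phase came out 12.4 kcal/mol too high.

How far have the two breaking bonds stretched at the saddle point? The path opens with C2-N3 measuring 1.51 Å at the reactant end of the path and arrives at C2-N3 measuring 1.87 Å at the transition state. The forecast of 1.95 Å for C2-N3 came out 0.08 Å too long, which counts as a hit. At the other end of the bridge the path opens with N5-C7 measuring 1.50 Å at the reactant end of the path and arrives at N5-C7 measuring 1.80 Å at the transition state. The forecast of 2.15 Å for N5-C7 came out 0.35 Å too long. Side by side, C2-N3 at the transition state, 1.87 Å, is longer than N5-C7, 1.80 Å. The guess that N5-C7 would stretch noticeably further than C2-N3 did not hold.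

What do the bonds say beyond their lengths? By bond order is meant the Wiberg bond order in the IAO basis, by charge the IAO charge, at B3LYP-D3(BJ)/def2-SVP. The bond order of C2-N3 at the transition state, 0.55, and that of N5-C7, 0.58, are about the same. The departing nitrogen pair shows a bond order of 2.34 for N3-N5 at the transition state. In the ring that stays, the saddle point has a bond order of 1.26 for C2-C1, a bond order of 1.28 for C7-N9 and a bond order of 1.57 for N9-C1.

Where between reactant and product does the saddle point stand? C2-N3 has covered 42% of the way to its product bond order, and N5-C7 has covered 38% of the way to its product bond order. On average the two breaking bonds stand at 40% of their change in bond order, with a synchronicity of 0.95 at the transition state. C2-N3 and N5-C7 are about equally far along at the transition state, and the path runs in one stage. The blind forecast that the transition state would be early holds: the saddle point is early.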